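What could the forecaster see, and what could it not? It had the structures and the bonds that change, and it had no number of the calculation. Whatever it said about heights and distances had to come from the drawing alone, so the drawing comes first. The reaction is `C[N+:1](=[CH2:7])[CH2-:9].c1cc(C[C:5]#[CH:3])co1>>C[N:1]1[CH2:7][CH:3]=[C:5](Cc2ccoc2)[CH2:9]1`. The step drawn here, read from left to right, is a 1,3-dipolar cycloaddition of an azomethine ylide to an alkyne. Here partner A is `[CH2:7]=[N+:1]([CH2-:9])C`, which bears N1, C7 and C9, and partner B is `[CH:3]#[C:5]Cc1ccoc1`, which bears C3 and C5. In partner A, N1 carries a methyl group and stands between C7 and C9, each a carbon with two hydrogens. In partner B, C3 is the alkyne end with its hydrogen, and C5 carries a methylene arm leading to a furan ring. C7-C3 and C9-C5 are the two bonds that form. In the product, N1, C7, C3, C5 and C9 make a five-membered ring, and C3 and C5 stay joined by a double bond.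

The forecaster reasoned that the ylide would be a very reactive dipole, with no stabilising group on either carbon end. It judged that the alkyne would be electronically unactivated. It also reasoned that such a dipole would need little activation. The forecaster expected a low barrier from this and committed itself to a figure.

The forming bonds were expected to be unequal. The forecaster thought that C3 would be open and would carry the larger orbital coefficient, whereas C5 would be the more substituted end. It expected C7-C3 to be the shorter forming bond at the transition state and C9-C5 to be the longer one, and it gave a length for each.

The forecaster reasoned that turning a carbon-carbon pi bond and a charge-separated ylide into two new bonds and a neutral amine ring would release a great deal of energy. It concluded that the transition state would be early, with long forming bonds.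

Each of these claims needs a number, and the first thing to establish is what kind of path is being discussed. Does one saddle point carry both new bonds? The path runs in one stage, and the saddle point has a single imaginary frequency of 280i cm-1.

How long are the forming bonds at that point? The optimised structure has C7-C3 measuring 2.55 Å at the transition state. The forecast of 2.25 Å for C7-C3 proved 0.30 Å too short. The second forming bond shows C9-C5 measuring 2.51 Å. The forecast of 2.45 Å for C9-C5 proved 0.06 Å too short, which counts as a hit. Set side by side, C9-C5 at the transition state, 2.51 Å, is shorter than C7-C3, 2.55 Å. For scale, the finished ring has C7-C3 measuring 1.50 Å at the product end of the path and C9-C5 measuring 1.51 Å.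

A distance alone leaves open how much bonding has developed, so bond orders have to be consulted. Bond orders are Wiberg bond orders in the IAO basis and charges are IAO charges, at B3LYP-D3(BJ)/def2-SVP. The saddle point has C7-C3 with a bond order of 0.20 at the transition state and C9-C5 with a bond order of 0.19. On average the two forming bonds stand at 18% of their change in bond order. The blind forecast that the transition state would be early holds: the saddle point is early. At the transition state, C7-C3 and C9-C5 are about equally far along.

What is happening to the bonds that the partners bring with them? At the same point the calculation shows C3-C5 with a bond order of 2.66 at the transition state, beside C7-N1 with a bond order of 1.36 and N1-C9 with a bond order of 1.35.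

Does charge move between the partners, and in which direction? Partner A has given up 0.12 e of charge at the transition state, and partner B has taken up 0.12 e of charge at the transition state. The orbitals can be asked the same question: the gap from the HOMO of partner A to the LUMO of partner B at B3LYP-D3(BJ)/def2-SVP, 4.4 eV, is smaller than the gap from the HOMO of partner B to the LUMO of partner A at B3LYP-D3(BJ)/def2-SVP, 6.4 eV.

That leaves the energy, and a sceptic wants its convention fixed before any figure appears. What follows is electronic energy at ωB97M-V/def2-TZVP on geometries from B3LYP-D3(BJ)/def2-SVP in the gas phase, with each barrier counted from the separated molecules, wherever nothing else is named. What does it cost to bring each partner into its saddle-point shape? The electronic distortion energy of partner A at B3LYP-D3(BJ)/def2-SVP in the gas phase, 3.8 kcal/mol, is smaller than that of partner B, 5.7 kcal/mol. Against that cost stands an electronic interaction energy of -13.4 kcal/mol between the two distorted partners at the transition state at B3LYP-D3(BJ)/def2-SVP in the gas phase.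

How much does the whole step release? The calculation arrives at a reaction energy that comes to -88.4 kcal/mol between the separate, relaxed molecules of the two sides, in electronic energy at ωB97M-V/def2-TZVP//B3LYP-D3(BJ)/def2-SVP in the gas phase.

And how high is the saddle point? Seen from the bound pair, it gives a barrier that comes to 4.6 kcal/mol above the complex of the two partners, in electronic energy at ωB97M-V/def2-TZVP//B3LYP-D3(BJ)/def2-SVP in the gas phase.

The same saddle point, taken from the other starting point, comes out as a barrier that comes to -1.2 kcal/mol above the separated molecules, in electronic energy at ωB97M-V/def2-TZVP//B3LYP-D3(BJ)/def2-SVP in the gas phase. The blind forecast of 9.0 kcal/mol for the barrier in electronic energy above the separated molecules at ωB97M-V/def2-TZVP//B3LYP-D3(BJ)/def2-SVP in the gas phase proved 10.2 kcal/mol too high. Counted from the separated molecules this barrier is negative: the two first bind to a complex 5.8 kcal/mol below them, and the saddle point still lies below where they started.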